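We have two bonds to talk through in `N#CCC/[C:3]([CH2:9]CC#N)=[O+:2]/[O-:4]>>N#CCC/[C:3](=[CH:9]/CC#N)[O:2][OH:4]`: H9-O4 forms and H9-C9 breaks. Let us stay with the drawing for a moment. H9 starts on C9, and C9 is bonded to C3. C3 carries O2, and O2 carries O4, the end oxygen. So H9 has to travel from C9 to O4, and the atoms between them are C3 and O2. In the drawing, C9-C3 rises to a double bond and C3-O2 drops to a single bond. The left side has a formal plus on O2 and a formal minus on O4. The right side has neither charge, and it is the neutral molecule `N#CC/C=C(/CCC#N)OO`. Both arms keep their cyano groups, and the bonds we have named leave those groups alone.

As drawn, from left to right, this step is a 1,4-shift of a hydrogen from the syn alkyl group of a carbonyl oxide to its end oxygen.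

Now the questions on the board. We want a barrier for this step, and the word itself needs asking about. What kind of energy are we quoting? From which point on the path do we start counting? What happens to the number when we keep the same structures and change the method for the energy? What happens when we surround the molecule with a continuum? And where does the step end up once H9 has arrived on O4?

We settle the convention before we write anything down. What follows is electronic energy at ωB97M-V/def2-TZVP on geometries from B3LYP-D3(BJ)/def2-SVP in the gas phase wherever nothing else is named, with each barrier counted from the reactant at its lowest located minimum. On that footing we write on the board a barrier in electronic energy above the reactant at its lowest located minimum at ωB97M-V/def2-TZVP//B3LYP-D3(BJ)/def2-SVP in the gas phase that comes to 18.4 kcal/mol.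

Now the starting point. One molecule rearranges here, and the minimum at the reactant end of the path is a starting point of its own. The calculation also has a barrier in electronic energy above the minimum at the reactant end of the path at ωB97M-V/def2-TZVP//B3LYP-D3(BJ)/def2-SVP in the gas phase that comes to 18.4 kcal/mol.

Next comes the method for the energy. With the saddle point and the minima on both sides kept as optimised at B3LYP-D3(BJ)/def2-SVP, the barrier in electronic energy above the reactant at its lowest located minimum in the gas phase comes to 18.8 kcal/mol at B3LYP-D3(BJ)/def2-SVP, 20.8 kcal/mol at ωB97X-D/6-311+G(d,p), 18.7 kcal/mol at ωB97X-D/def2-SVP and 18.4 kcal/mol at ωB97M-V/def2-TZVP. We now compare entries one pair at a time. For the first pair, set against B3LYP-D3(BJ)/def2-SVP, ωB97X-D/6-311+G(d,p)//B3LYP-D3(BJ)/def2-SVP raises the barrier, counted from the reactant at its lowest located minimum, by 2.0 kcal/mol, both in electronic energy in the gas phase. For the second pair, set against B3LYP-D3(BJ)/def2-SVP, ωB97X-D/def2-SVP//B3LYP-D3(BJ)/def2-SVP moves the barrier, counted from the reactant at its lowest located minimum, by 0.1 kcal/mol, which counts as about the same, both in electronic energy in the gas phase.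

Last come the continuum models, four shifts on the same saddle point. For the first of them, going from the gas phase to a conductor-like polarizable continuum model of acetonitrile at B3LYP-D3(BJ)/def2-SVP, in electronic energy, raises the barrier, counted from the reactant at its lowest located minimum, by 1.6 kcal/mol. For the second, going from the gas phase to the SMD (solvation model based on density) continuum model of acetonitrile at B3LYP-D3(BJ)/def2-SVP, in electronic energy, raises the barrier, counted from the reactant at its lowest located minimum, by 1.3 kcal/mol. For the third, going from the gas phase to a conductor-like polarizable continuum model of toluene at B3LYP-D3(BJ)/def2-SVP, in electronic energy, moves the barrier, counted from the reactant at its lowest located minimum, by 0.8 kcal/mol, which counts as about the same. For the fourth, going from the gas phase to the SMD (solvation model based on density) continuum model of toluene at B3LYP-D3(BJ)/def2-SVP, in electronic energy, moves the barrier, counted from the reactant at its lowest located minimum, by 0.5 kcal/mol, which counts as about the same.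

That leaves the place where the step leads, with the former H9 on O4. This step has a reaction energy in electronic energy between the minima at the two ends of the path at B3LYP-D3(BJ)/def2-SVP in the gas phase that comes to -11.7 kcal/mol. This step also has a reaction energy in electronic energy between the minima at the two ends of the path at ωB97M-V/def2-TZVP//B3LYP-D3(BJ)/def2-SVP in the gas phase that comes to -15.2 kcal/mol.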